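What could the forecaster see? It had the drawn structures, the list of bonds that change, the level and the medium, and it had no number of the calculation. The reaction as drawn is `C[N:4]([OH:1])[NH:3][NH2:6]>>C[N:4]([NH2:6])[NH:3][OH:1]`. In the reactant N4 carries the methyl group, the hydroxyl oxygen O1 and N3, while N3 carries the amino nitrogen N6. In the product O1 stands on N3 and N6 stands on N4, and the methyl group stays on N4. N3 and N4 stay joined. Two bonds break, N3-N6 and N4-O1, and two form, N4-N6 and N3-O1. The reacting atoms N3, N4, O1 and N6 make up a ring of four atoms at the transition state.

The forecaster reasoned that the hydroxyl and amino groups must trade places in one cyclic arrangement with all four atoms partially bonded at once. The forecaster judged four-centre migrations of this type to be strongly disfavoured. It argued that lone pairs on the four heavy atoms would repel each other in the compact ring. The forecaster thought that the methyl group would offer only weak help, and that the hydroxyl and amino ends would offer none through conjugation. The forecaster inferred a figure for the barrier from these difficulties. The forecaster reasoned that the reactant and the product should lie close in energy, with each holding one nitrogen bearing oxygen and one bearing a second nitrogen. It concluded that the transition state should sit centrally. It expected N4-O1 and N4-N6 to be stretched to roughly the same degree, and it guessed a length for each.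

Before an energy can be read, its zero has to be fixed: barriers are counted from the minimum at the reactant end of the path; unless something else is named they are given in electronic energy, in the gas phase, at ωB97M-V/def2-TZVP//B3LYP-D3(BJ)/def2-SVP. How far apart are the two ends of the path? The calculation finds a reaction energy in electronic energy between the minima at the two ends of the path at ωB97M-V/def2-TZVP//B3LYP-D3(BJ)/def2-SVP in the gas phase that comes to 1.1 kcal/mol. And how high is the saddle point between them? The answer is a barrier in electronic energy above the minimum at the reactant end of the path at ωB97M-V/def2-TZVP//B3LYP-D3(BJ)/def2-SVP in the gas phase that comes to 89.8 kcal/mol. The blind forecast of 65.0 kcal/mol for the barrier in electronic energy above the minimum at the reactant end of the path at ωB97M-V/def2-TZVP//B3LYP-D3(BJ)/def2-SVP in the gas phase was 24.8 kcal/mol too low.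

Next, the geometry, one bond at a time. For the bond that N4 acquires, the optimised structures have N4-N6 at 1.40 Å at the product end of the path and N4-N6 at 1.77 Å at the transition state. The forecast of 1.95 Å for N4-N6 was 0.18 Å too long. The bond that N4 gives up is the next to examine. Here the computed path has N4-O1 at 1.42 Å at the reactant end of the path and N4-O1 at 2.05 Å at the transition state. The forecast of 1.90 Å for N4-O1 was 0.15 Å too short, which counts as a hit. Two bonds at N3 remain to be checked. One of them stands at N3-N6 at 1.40 Å at the reactant end of the path and N3-N6 at 1.73 Å at the transition state. The other stands at N3-O1 at 1.43 Å at the product end of the path and N3-O1 at 2.01 Å at the transition state.

Distances are one measure of a bond; for the next question, by bond order is meant the Wiberg bond order in the IAO basis, by charge the IAO charge, at B3LYP-D3(BJ)/def2-SVP. How much bonding is present at the saddle point? On the forming side, the bond order of N3-O1 at the transition state, 0.31, is smaller than that of N4-N6, 0.58. On the breaking side, the bond order of N4-O1 at the transition state, 0.30, is smaller than that of N3-N6, 0.61. Does charge move among the four atoms? The calculation places -0.46 e on O1 at the reactant end of the path and -0.72 e on O1 at the transition state. For the nitrogen that receives the oxygen, it places -0.22 e on N3 at the reactant end of the path and -0.11 e on N3 at the transition state.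

How far has each bond travelled? N4-N6 has covered 55% of the way to its product bond order, and N3-O1 has covered 29% of the way to its product bond order. For the two bonds that break, N3-N6 has covered 42% of the way to its product bond order, and N4-O1 has covered 73% of the way to its product bond order. What of the sequence? Along the path N4-O1 changes before N3-O1, and along the path the bonds change in one stage. One question remains, the position of the saddle point on the path. The four forming and breaking bonds have made 50% of their change in bond order on average at the transition state. The blind forecast that the transition state would be central holds: the transition state is central.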